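`C/[CH:3]=[CH:5]/C.Fc1c(F)c(F)c([C:1](=[O:6])[O:9][OH:2])c(F)c1F>>C[C@@H:3]1[C@@H:5](C)[O:2]1.Fc1c(F)c(F)c([C:1]([OH:6])=[O:9])c(F)c1F`

`C/[CH:3]=[CH:5]/CC#N.Fc1c(F)c(F)c([C:1](=[O:6])[O:9][OH:2])c(F)c1F>>C[C@@H:3]1[C@@H:5](CC#N)[O:2]1.Fc1c(F)c(F)c([C:1]([OH:6])=[O:9])c(F)c1F`

Read from left to right, both reactions drawn here are of one class: each is an epoxidation of an alkene by a peracid (the Prilezhaev reaction).

The single change between the two structures is the group on C5: the methyl member carries a methyl group there, and the cyanomethyl member carries a cyanomethyl group, a methylene bearing a cyano group. That group sits directly on an atom of the double bond, and C5 is an atom that gains a bond in the reaction. C3 carries a methyl group in both members. Each alkene is drawn trans, with its double bond between C3 and C5.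

The oxidant is the same in both: pentafluoroperbenzoic acid, a benzene ring with five fluorines and one peracid group. In that group C1 is double-bonded to O6 and single-bonded to O9, O9 is bonded to O2, and O2 carries H2.

The bond changes are the same in both drawings. C3-O2 and C5-O2 form, and O2-O9 breaks, which hands O2 to the alkene. O2-H2 breaks and H2-O6 forms. C3-C5 drops to a single bond. O9-C1 rises to a double bond, and C1-O6 drops to a single bond.

Each reaction gives two products. One is an epoxide, a three-membered ring of two carbons and one oxygen: the methyl member's has a methyl group on each ring carbon, and the cyanomethyl member's has one methyl group and one cyanomethyl group. The other is pentafluorobenzoic acid, the same in both members.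

Every barrier below is an electronic energy at B3LYP-D3(BJ)/def2-SVP; two barriers that lie 1.0 kcal/mol or less apart count as too close to call; both members' barriers are counted from the separated molecules; the energies in both media rest on the geometries optimised in the gas phase.

The barriers in the gas phase are 6.9 kcal/mol for the methyl member and 9.7 kcal/mol for the cyanomethyl member, a gap of 2.8 kcal/mol with the methyl member as the lower.

For the methyl member the barrier in a conductor-like polarizable continuum model of acetonitrile is 4.8 kcal/mol, for the cyanomethyl member it is 7.4 kcal/mol; the gap is 2.6 kcal/mol, and the lower barrier is the methyl member's.

Between the gas phase and the conductor-like model of acetonitrile the two barriers move by -2.1 kcal/mol (the methyl member) and -2.3 kcal/mol (the cyanomethyl member); the cyanomethyl member's barrier less the methyl member's makes a gap of +2.8 kcal/mol before the change and of +2.6 kcal/mol after, a move of 0.2 kcal/mol.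

Over 539 counted pairs, made of 397 reactions of this class, the sizes of the moves have these medians: 1.7 kcal/mol for a barrier, 0.5 kcal/mol for a gap; for eight of ten gaps the move is 1.3 kcal/mol or less; where the gap is called in the gas phase, in 380 pairs, the order holds in the conductor-like model of acetonitrile in 320, turns in 3 and is too close to call in 57; this pair is one of those counted.

Should a further pair of this class come up, the gap in the gas phase stands for the gap in the conductor-like model of acetonitrile, give or take 1.3 kcal/mol in eight cases of ten; the barriers themselves move at least twice as far: 1.7 kcal/mol in the median against 0.5 kcal/mol; these numbers leave aside how near the continuum model comes to the truth.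

Worked on this pair: a move of 0.2 kcal/mol, within the 1.3 kcal/mol that eight of ten keep; the methyl member has the lower barrier in the gas phase and in the conductor-like model of acetonitrile alike: the order holds.

How often such an estimate holds was counted on some computed cases of the class; for further cases it may hold less often.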